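`COC(=O)C[CH-:5][S@@+:4](C)[C:7](C)(C)[CH3:9]>>COC(=O)C[CH2:5][S:4]C.C[C:7](C)=[CH2:9]`

`C[S@+:4]([CH-:5]C1CC1)[C:7](C)(C)[CH3:9]>>C[S:4][CH2:5]C1CC1.C[C:7](C)=[CH2:9]`

The two reactions shown share their class: either one, taken from left to right as drawn, is an alpha',beta elimination of a free sulfonium ylide over five centres, the ylide carbon taking the beta hydrogen, giving an alkene and a sulfide.

One group separates the two reactions: the substituent on C5, a methylene carbon bearing a methyl ester in the (methoxycarbonyl)methyl member and a three-membered carbon ring, bonded through one ring carbon, in the cyclopropyl member. On the left-hand side of each reaction stands one molecule, the ylide. Its C5 bears a formal negative charge and is bonded to S4, which bears a formal positive charge and carries a methyl group and, through C7, a tert-butyl group. C9 is one of the three methyl carbons of that tert-butyl group, and H9 is one of the hydrogens on C9. On the right-hand side stand two molecules, a sulfide and an alkene, neither with a formal charge. In both members the H9-C5 bond forms, and the H9-C9 and C7-S4 bonds break. C9-C7 rises to a double bond, the double bond of the alkene. The changed group is bonded directly to C5, an atom whose bonds change, on both sides. In the (methoxycarbonyl)methyl member the ester carbon stands one atom beyond the methylene carbon. On the right-hand side the group belongs to the sulfide, and the alkene holds none of its atoms.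

Reaction energies are ranked with their signs, the more negative being the lower, and not ranked at 1.0 kcal/mol or less apart; the level B3LYP-D3(BJ)/def2-SVP and electronic energy are common to the four reaction energies; the same structures, those optimised in the gas phase, are used in both media; both reaction energies are defined alike: the difference between the separate, relaxed molecules of the two sides, with the left-hand side subtracted.

In the gas phase the (methoxycarbonyl)methyl member shows a reaction energy of -29.9 kcal/mol, the cyclopropyl member one of -31.1 kcal/mol; the two differ by 1.2 kcal/mol, with the cyclopropyl member the lower.

In a conductor-like polarizable continuum model of toluene, -30.5 kcal/mol is computed as the reaction energy of the (methoxycarbonyl)methyl member, -31.4 kcal/mol as that of the cyclopropyl member: a difference of 0.9 kcal/mol, too close to call.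

The difference, the cyclopropyl member's reaction energy less the (methoxycarbonyl)methyl member's, is itself a reaction energy: that of a formal exchange, the cyclopropyl member's reaction run forwards and the (methoxycarbonyl)methyl member's run backwards.

The (methoxycarbonyl)methyl member's reaction energy shifts by -0.6 kcal/mol between the gas phase and the conductor-like model of toluene; the cyclopropyl member's shifts by -0.3 kcal/mol; the difference reads -1.2 kcal/mol in the gas phase and -0.9 kcal/mol in the conductor-like model of toluene and so changes by 0.3 kcal/mol.

For 45 counted pairs from 38 reactions of the class, a pair's difference changes by a median of 0.2 kcal/mol, against 0.5 kcal/mol for a reaction energy alone, both as sizes; in eight pairs out of ten the change is 0.5 kcal/mol or less; a lower member can be named in the gas phase in 33 pairs: in the conductor-like model of toluene the same member is lower in 32, the other in none, and the call is too close in 1; this pair was itself counted for the class.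

Given a further pair from this class, take the difference as it stands in the gas phase and use that value in the conductor-like model of toluene: eight pairs out of ten stay within 0.5 kcal/mol; of the 33 ranked pairs the ranking survives in 32; a difference changes by 0.2 kcal/mol in the median, a reaction energy on its own shifts by 0.5 kcal/mol: at least twice as much; whether the continuum model is right in itself, these counts do not say.

In this pair the difference changes by 0.3 kcal/mol, within the rule's 0.5 kcal/mol; in the gas phase the lower reaction energy belongs to the cyclopropyl member; in the conductor-like model of toluene the call is too close.

How often such an estimate holds was counted on some computed cases of the class; for further cases it may hold less often.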